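The forecaster in this case had the drawn structures, the bonds that change, the level, the medium and the question before it. It had no number from the calculation: no barrier, no length, no bond order and no charge.

The reaction as drawn is `COc1ccc([N:5]=[N+:2]=[N-:6])cc1.O=[N+]([O-])[CH:3]=[CH2:1]>>COc1ccc([N:5]2[N:2]=[N:6][C@@H:3]([N+](=O)[O-])[CH2:1]2)cc1`. The step drawn here, read from left to right, is a 1,3-dipolar cycloaddition of an azide to an alkene. Partner A is `COc1ccc([N:5]=[N+:2]=[N-:6])cc1`, which bears N2, N5 and N6, and partner B is `[CH2:1]=[CH:3][N+](=O)[O-]`, which bears C1 and C3.

In partner A the three nitrogens stand in a row. N5 carries the benzene ring with its methoxy group in the para position, N2 is the central atom with the formal positive charge, and N6 is the terminal atom with the formal negative charge. In partner B the carbon C3 carries the nitro group, and C1 is the unsubstituted methylene end. Two bonds form, N5-C1 and N6-C3. The product is drawn with a five-membered ring of three nitrogens and two carbons. In that ring the nitro group stands on the carbon joined to N6, and the aryl group stays on N5, next to the methylene carbon.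

From these structures the forecaster reasoned that the nitro group would make the alkene strongly poor in electrons. It expected the largest empty-orbital coefficient on C1. The forecaster thought that the methoxy-bearing aryl group would make the azide rich in electrons. It expected the largest filled-orbital coefficient on N5. The forecaster concluded that the azide would donate into the alkene through the N5-C1 contact. The forecaster argued that N5-C1 should be well advanced at the transition state and that N6-C3 should lag. The forecaster pictured the weakly nucleophilic distal nitrogen as slow to engage C3. It expected N5-C1 to be short at the transition state and N6-C3 to stay clearly longer. The forecaster thought that the push-pull pairing would lower the barrier compared with a plain alkene, and that the free energy would carry an entropic penalty for bringing two molecules together. The forecaster concluded that the lagging bond would keep the transition state from being late, and that the saddle point would be central.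

The calculation takes these questions in turn, beginning with the shape of the path. Along the path the bonds change in one stage.

The geometry of the saddle point comes next. The optimised structure has N5-C1 at 2.01 Å at the transition state, and the forecast of 2.02 Å for N5-C1 turned out 0.01 Å too long, which counts as a hit. The bond from N6 to the nitro-bearing carbon appears in the same structure, with N6-C3 at 2.20 Å. The forecast of 2.60 Å for N6-C3 turned out 0.40 Å too long. For scale, the ring of the product has N5-C1 at 1.46 Å at the product end of the path and N6-C3 at 1.48 Å.

How far the bonds have come is a matter of bond orders, and the bond orders are of Wiberg's kind, in the IAO basis and the charges are IAO charges, at B3LYP-D3(BJ)/def2-SVP. The two new contacts show an N5-C1 bond order of 0.42 at the transition state and an N6-C3 bond order of 0.32. The same structure carries a C1-C3 bond order of 1.48 and an N2-N6 bond order of 2.15. Turned into progress, N5-C1 has made 43% of its change in bond order, and N6-C3 has made 32% of its change in bond order. The two forming bonds have made 37% of their change in bond order on average. The blind forecast that the transition state would be central does not hold: the saddle point is early.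

The charges on the four atoms of the new contacts can be read in pairs. N5 has a charge of -0.26 e on N5 at the reactant end of the path and a charge of -0.16 e on N5 at the transition state. N6 has a charge of -0.18 e on N6 at the reactant end of the path and a charge of -0.13 e on N6 at the transition state. C1 has a charge of -0.23 e on C1 at the reactant end of the path and a charge of -0.23 e on C1 at the transition state. C3 has a charge of -0.10 e on C3 at the reactant end of the path and a charge of -0.13 e on C3 at the transition state.

That leaves the energies. On this question, unless something else is named, an energy here is a free energy (harmonic, 1 atm) at ωB97M-V/def2-TZVP on geometries from B3LYP-D3(BJ)/def2-SVP in the gas phase and a barrier is counted from the separated molecules. The step as a whole comes with a reaction energy of -12.2 kcal/mol at ωB97M-V/def2-TZVP//B3LYP-D3(BJ)/def2-SVP in the gas phase, in free energy (harmonic, 1 atm), between the separate, relaxed molecules of the two sides.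

The cost of reaching the saddle point can be divided between the partners. The electronic distortion energy of partner A at B3LYP-D3(BJ)/def2-SVP in the gas phase, 21.6 kcal/mol, is larger than that of partner B, 8.1 kcal/mol. The 21.6 kcal/mol of electronic energy to distort partner A, the 8.1 kcal/mol of electronic energy to distort partner B and the electronic interaction energy of -20.5 kcal/mol between them add up to the barrier of 9.2 kcal/mol in electronic energy above the separated molecules at B3LYP-D3(BJ)/def2-SVP in the gas phase.

At B3LYP-D3(BJ)/def2-SVP, in electronic energy, a conductor-like polarizable continuum model of acetonitrile in place of the gas phase raises the barrier, counted from the separated molecules, by 1.5 kcal/mol. At B3LYP-D3(BJ)/def2-SVP, in electronic energy, the SMD (solvation model based on density) continuum model of acetonitrile in place of the gas phase moves the barrier, counted from the separated molecules, by 0.2 kcal/mol: the two values count as about the same. At B3LYP-D3(BJ)/def2-SVP, in electronic energy, the SMD (solvation model based on density) continuum model of toluene in place of the gas phase moves the barrier, counted from the separated molecules, by 0.2 kcal/mol: the two values count as about the same.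

Returning to free energy, the barrier in free energy (harmonic, 1 atm) above the separated molecules in the gas phase, always with the saddle point and the minima on both sides as optimised at B3LYP-D3(BJ)/def2-SVP, comes to 23.2 kcal/mol at B3LYP-D3(BJ)/def2-SVP, 26.4 kcal/mol at M06-2X/6-311+G(d,p), 22.7 kcal/mol at PBE0-D3(BJ)/def2-SVP, 27.3 kcal/mol at ωB97X-D/6-311+G(d,p) and 27.9 kcal/mol at ωB97M-V/def2-TZVP. The blind forecast of 22.0 kcal/mol for the barrier in free energy (harmonic, 1 atm) above the separated molecules at ωB97M-V/def2-TZVP//B3LYP-D3(BJ)/def2-SVP in the gas phase turned out 5.9 kcal/mol too low.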